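On seeing `C1C[CH:7]1[CH2:9][OH:2]` drawn beside `C1C[CH2:7]1` and `[O:2]=[CH2:9]`, the forecaster thought of a hydrogen that would have to reach a carbon with all its bonds occupied. Let us put the atoms on the board. In the reactant, O2 carries H2 and is bonded to C9, and C9 is bonded to the ring carbon C7. In the products, the former H2 sits on C7, and O2 and C9 belong to the carbonyl fragment. So O2-H2 breaks, C9-C7 breaks, C7-H2 forms, and O2-C9 rises to a double bond. At the transition state the reacting atoms O2, C9, C7 and H2 form a ring of four atoms.

We go through the forecast before we look at any number. The forecaster reasoned that a ring this tight would make the barrier very high. It reasoned that the cyclopropyl carbon should help somewhat, since its exocyclic orbitals were thought to have high s character. The forecaster argued that such a carbon would tolerate negative charge better than an ordinary alkyl carbon, and that the bond it makes to hydrogen should be strong. The forecaster pictured an oxygen like that of an alkoxide letting go of a carbanion-like ring carbon that would pick up the proton. It also expected the kind of functional and the small basis to pull the barrier down. For the geometry, the forecaster expected the carbon-carbon bond to be strongly stretched at the saddle point. The oxygen-hydrogen bond, it thought, would be clearly but only partly broken, with the hydrogen expected to bridge between oxygen and carbon. On position, the forecaster judged that the energy balance should push the saddle point toward the product side, but that the partly transferred hydrogen and the moderate carbon-carbon distance should pull it back. The forecaster concluded that the transition state would be central.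

The data set of Grambow, Pattanaik and Green gives the saddle point and the energies at B97-D3/def2-mSVP: electronic energies in the gas phase, each side as the set optimised it, the molecules of a side together as one complex. Ours, at B3LYP-D3(BJ)/def2-SVP on the set's geometries, are the bond orders (Wiberg, IAO basis), the IAO charges and any energy named at that level. The set checked that the motion of the imaginary mode fits the bonds that change, and it reports no path followed down from the saddle point.

We begin with the hydrogen. The optimised structures have O2-H2 measuring 0.98 Å in the reactant and O2-H2 measuring 1.47 Å at the transition state. On that distance: the forecast of 1.25 Å for O2-H2 came out 0.22 Å too short. The other partner of H2 is C7, and here we find C7-H2 measuring 1.26 Å, set against C7-H2 measuring 1.09 Å in the products' complex.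

Next the bond between the ring and the methylene carbon. The geometries show C9-C7 measuring 1.51 Å in the reactant and C9-C7 measuring 1.85 Å at the transition state. The forecast of 2.05 Å for C9-C7 came out 0.20 Å too long.

The motion at the saddle point has a single imaginary frequency of 1734i cm-1.

Now the charges across the four atoms, each in the two pictures. On the oxygen we read a charge of -0.53 e on O2 in the reactant and a charge of -0.66 e on O2 at the transition state. The ring carbon carries a charge of -0.13 e on C7 in the reactant and a charge of -0.31 e on C7 at the transition state. For the hydrogen between them we have a charge of 0.33 e on H2 in the reactant and a charge of 0.36 e on H2 at the transition state.

Then the energies. Between the two sides the data set has a reaction energy of 11.4 kcal/mol. For the way back it gives a reverse barrier of 69.3 kcal/mol above the products' complex. In the forward direction the calculation finds a barrier of 80.7 kcal/mol above the reactant. Against that number, the blind forecast of 78.0 kcal/mol for the barrier came out 2.7 kcal/mol too low.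

What remains is how far each bond has come in bond order. For the two bonds at C7: C7-H2 stands at 43% of its change in bond order at the transition state, and C9-C7 stands at 44% of its change in bond order. For the bond at oxygen, O2-H2 stands at 76% of its change in bond order. On average the three forming and breaking bonds stand at 54% of their change in bond order. As to where the saddle point lies, the blind forecast that the transition state would be central holds: this is a central transition state.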